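`FC(F)[C:4]#[N+:9][CH-:1][C:2](C(F)(F)F)=[CH2:3]`

Note to self, going through the drawing atom by atom. C4 carries a difluoromethyl group and is bonded to N9, which holds the formal positive charge. C1, on the other side of N9, has one hydrogen and the formal negative charge. C2 carries the trifluoromethyl group, and C3 is a methylene end, double-bonded to C2. The step as drawn: `FC(F)[C:4]#[N+:9][CH-:1][C:2](C(F)(F)F)=[CH2:3]>>FC(F)[C:4]1=[N:9][CH:1]=[C:2](C(F)(F)F)[CH2:3]1`

The step drawn here, read from left to right, is a 1,5-electrocyclisation of a C-vinyl nitrile ylide.

One bond forms as drawn: C4-C3, which closes a ring of five atoms, C4, N9, C1, C2 and C3. C1-C2 rises to a double bond, C2-C3 drops to a single bond, and C4-N9 drops from a triple to a double bond. The saddle point and the minima on both sides were optimised at B3LYP-D3(BJ)/def2-SVP in the gas phase, and every other level here is a single point on those structures. How high is the barrier to this ring closure? How far does that number differ from level to level?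

Unless something else is named, barriers are counted from the reactant at its lowest located minimum and given in electronic energy, in the gas phase, at B3LYP-D3(BJ)/def2-SVP. For the closure of C4-C3, the calculation finds a barrier that comes to 13.2 kcal/mol in electronic energy above the reactant at its lowest located minimum at B3LYP-D3(BJ)/def2-SVP in the gas phase. Now the single points on those structures. One of them comes out with a barrier that comes to 12.9 kcal/mol in electronic energy above the reactant at its lowest located minimum at B3LYP/6-31G(d)//B3LYP-D3(BJ)/def2-SVP in the gas phase. The other comes out with a barrier that comes to 14.0 kcal/mol in electronic energy above the reactant at its lowest located minimum at B3LYP/def2-SVP//B3LYP-D3(BJ)/def2-SVP in the gas phase.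

Next, the whole step, from the open chain to the ring. The optimised structures carry a -44.6 kcal/mol reaction energy in electronic energy between the reactant and the product, each at its lowest located minimum at B3LYP-D3(BJ)/def2-SVP in the gas phase. The first single point has a -46.0 kcal/mol reaction energy in electronic energy between the reactant and the product, each at its lowest located minimum at B3LYP/6-31G(d)//B3LYP-D3(BJ)/def2-SVP in the gas phase. The other one has a -44.3 kcal/mol reaction energy in electronic energy between the reactant and the product, each at its lowest located minimum at B3LYP/def2-SVP//B3LYP-D3(BJ)/def2-SVP in the gas phase.

How large are the shifts in the barrier? With B3LYP-D3(BJ)/def2-SVP as the reference, B3LYP/6-31G(d)//B3LYP-D3(BJ)/def2-SVP moves the barrier, counted from the reactant at its lowest located minimum, by no more than 0.3 kcal/mol, in electronic energy in the gas phase: the two values count as about the same. The remaining item for these notes is the dispersion term on its own. At B3LYP-D3(BJ)/def2-SVP, in electronic energy, the D3(BJ) dispersion term moves the barrier, counted from the reactant at its lowest located minimum, by 0.8 kcal/mol: the two values count as about the same.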